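Nitro member: `C/[CH:6]=[CH:9]/[CH2:5][CH2:1]/[CH:7]=[CH:3]/[N+](=O)[O-]>>C[C@@H:6]([CH:9]=[CH2:5])[C@@H:3]([N+](=O)[O-])[CH:7]=[CH2:1]`. Carbamoyl member: `C/[CH:6]=[CH:9]/[CH2:5][CH2:1]/[CH:7]=[CH:3]/C(N)=O>>C[C@@H:6]([CH:9]=[CH2:5])[C@@H:3](C(N)=O)[CH:7]=[CH2:1]`. Taken from left to right as drawn, the one reaction is a Cope rearrangement and so is the other.

The bond changes are identical in the nitro member and the carbamoyl member, atom for atom, and the labels C1, C3, C5, C6, C7 and C9 mark the same positions in both. On the left-hand side of each stands one open chain of seven carbons: a methyl group on C6, the double bond C6-C9, then C5 and C1 as two methylene carbons, then the double bond C7-C3 at the end of the chain. On the right-hand side stands a branched isomer. C6-C3 forms, a bond the left-hand side lacks, and C5-C1 breaks. C6-C9 drops to a single bond and C7-C3 drops to a single bond, while C9-C5 rises to a double bond and C1-C7 rises to a double bond. C5 and C1 are now terminal methylene carbons; C6 and C3 are neighbours, each a stereocentre. The one changed group is a nitro group in the nitro member, joined to C3 through nitrogen, and a carbamoyl group in the carbamoyl member, joined to C3 through its carbonyl carbon. On both sides it sits directly on C3, an atom whose bonds change.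

The structures of reactants and products were optimised once, at B3LYP-D3(BJ)/def2-SVP, and both levels use them; what is compared throughout is the electronic reaction energy in the gas phase; a difference of 1.0 kcal/mol or less is too close to call; above that, the lower reaction energy is the more negative or less positive one; a reaction energy is, for both members, the difference between the reactant and the product, each at its lowest located minimum, left-hand side subtracted from right-hand side. The nitro member has a reaction energy of 3.1 kcal/mol at B3LYP-D3(BJ)/def2-SVP, the carbamoyl member one of 4.8 kcal/mol: a difference of 1.7 kcal/mol, and the nitro member lies lower. At B3LYP-D3(BJ)/def2-TZVP the reaction energy of the nitro member is 3.4 kcal/mol and that of the carbamoyl member 5.5 kcal/mol; the difference comes to 2.1 kcal/mol, and the lower value belongs to the nitro member. Run the carbamoyl member's reaction forwards and the nitro member's backwards, on paper: the energy of that exchange is the carbamoyl member's reaction energy less the nitro member's. Putting B3LYP-D3(BJ)/def2-TZVP in place of B3LYP-D3(BJ)/def2-SVP shifts the nitro member's reaction energy by +0.3 kcal/mol and the carbamoyl member's by +0.7 kcal/mol; the difference between the two changes by 0.4 kcal/mol, from +1.7 kcal/mol to +2.1 kcal/mol. The count for this class covers 249 pairs built from 192 reactions: signs aside, the median is 0.5 kcal/mol for a reaction energy's shift and 0.5 kcal/mol for a difference's change, and 0.9 kcal/mol bounds the change in eight pairs out of ten; ranking is possible at B3LYP-D3(BJ)/def2-SVP for 184 pairs: at B3LYP-D3(BJ)/def2-TZVP the ranking comes out the same in 166, opposite in none, too close to call in 18; this pair was itself counted. If the pair is a new one of this class, the difference at B3LYP-D3(BJ)/def2-SVP serves as the estimate at B3LYP-D3(BJ)/def2-TZVP, to within 0.9 kcal/mol eight times out of ten; the lower member stays the lower in 166 of 184 pairs that can be ranked; in this class one reaction energy alone shifts no more than a difference changes: 0.5 kcal/mol against 0.5 kcal/mol in the median; the accuracy of either level is not what these counts test. In this pair the difference changes by 0.4 kcal/mol, within the rule's 0.9 kcal/mol; the nitro member stays the lower member, at B3LYP-D3(BJ)/def2-SVP and at B3LYP-D3(BJ)/def2-TZVP.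

How often such an estimate holds was counted on some computed cases of the class; for further cases it may hold less often.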